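A: In `CC(=O)[C@@H](C)[c:9]1[n:4][s:1][c:5](=O)[o:8]1>>CC(=O)[C@@H](C)[C:9]#[N+:4][S-:1].O=[C:5]=[O:8]` the bonds to break are C9-O8 and S1-C5, and the bonds to make are none: no two atoms that stand apart on the left are joined on the right. Both breaks belong to the same step.

B: Then what changes between the atoms that stay bonded?

A: C9-N4 rises to a triple bond. C5-O8 rises to a double bond.

B: Read the reactant for me. Which atoms make up the ring?

A: It is a five-membered ring that runs C9, N4, S1, C5, O8 and back to C9. C5 is bonded to S1 and O8 inside the ring and carries a carbonyl oxygen outside it.

B: And C9?

A: C9 carries the side chain, a stereocentre bearing a hydrogen, a methyl group and an acetyl group. That chain comes through unchanged, with the same configuration drawn on both sides.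

B: So what leaves?

A: C5 leaves with O8 and the carbonyl oxygen as carbon dioxide. The rest stays as one molecule, with the stereocentre joined to C9, C9 to N4, and N4 to S1.

B: What formal charges does that molecule carry?

A: N4 bears a formal plus charge and S1 a formal minus charge, and the ring had neither as drawn. That makes the fragment a nitrile sulfide. S1 ends with N4 as its only neighbour, and O8 ends with C5 as its only neighbour.

B: What does breaking C9-O8 and S1-C5 cost?

A: No structure was relaxed in a solvent: each number there rests on single points at the gas-phase geometries and is set against the gas phase; energies are electronic, at B3LYP-D3(BJ)/def2-SVP, the barrier counted from the minimum at the reactant end of the path; 0.5 kcal/mol or less counts as about the same. The calculation gives the breakup of this ring a barrier of 32.1 kcal/mol in the gas phase.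

B: For acetonitrile, the conductor-like model lowers the barrier by 1.1 kcal/mol; SMD lowers it by 1.5 kcal/mol.

A: For toluene, the conductor-like model lowers the barrier by 0.5 kcal/mol; SMD lowers it by 0.8 kcal/mol: the first counts as about the same as in the gas phase.

B: Of the two solvents in the conductor-like model, acetonitrile gives the lower barrier, by 0.6 kcal/mol.

A: By charge is meant the IAO charge. The labelled atoms are C9, N4, S1, C5 and O8, the ring atoms of the reactant as drawn; at them C9-O8 and S1-C5 break, C9-N4 rises to a triple bond and C5-O8 rises to a double bond.

B: The labelled atoms bear 0.18 e less charge, whatever its sign, at the transition state than at the reactant end of the path.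

A: Take 100 steps computed alike whose labelled atoms bear over 0.10 e less charge, signs aside, at the transition state: acetonitrile in the conductor-like model lowers the barrier in 31 of them, leaves it about the same in 35 and raises it in 34; this step is among the 31 with the lower barrier; in SMD acetonitrile lowers this step's barrier.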